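`CC(=O)O[CH:9]=[CH2:2].O=[N+]([O-])c1cccc([C:10](=[O:4])[O:3][OH:7])c1>>CC(=O)O[C@H:9]1[CH2:2][O:7]1.O=[N+]([O-])c1cccc([C:10]([OH:4])=[O:3])c1`

`CC(=O)O[CH:9]=[CH2:2].CC(C)[C:10](=[O:4])[O:3][OH:7]>>CC(=O)O[C@@H:9]1[CH2:2][O:7]1.CC(C)[C:10]([OH:4])=[O:3]`

One class holds both reactions shown: taken from left to right as drawn, either one is an epoxidation of an alkene by a peracid (the Prilezhaev reaction).

The 3-nitrophenyl member and the isopropyl member share their alkene, vinyl acetate, with its double bond between C9 and C2 and the acetate oxygen on C9. The second molecule on the left-hand side of each member is a peracid, in which C10 carries a double bond to O4 and a single bond to O3, O3 is bonded to O7, and O7 is bonded to H7. On the right-hand side of each member stand an epoxide and a carboxylic acid. The epoxide is a three-membered ring of C9, C2 and O7, carrying the acetate oxygen on C9. The carboxylic acid has the former H7 on O4 and a double bond from C10 to O3. Three bonds are new on the right-hand side: C2-O7, C9-O7 and H7-O4. Two are gone: O7-H7 and O7-O3. C2-C9 drops to a single bond, C10-O4 drops to a single bond, and O3-C10 rises to a double bond. The one group that is changed is the group on C10: a 3-nitrophenyl group in the 3-nitrophenyl member, an isopropyl group in the isopropyl member. On both sides of each reaction it sits directly on C10, an atom whose bonds to O3 and O4 change. On the right-hand side it belongs to the carboxylic acid, and the epoxide carries no part of it. In the 3-nitrophenyl member, the nitro group stands on the ring, meta to C10.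

Gas phase and electronic energy are common to the four reaction energies; either member's reaction energy is a difference between the separate, relaxed molecules of the two sides: right-hand side less left-hand side; at neither level is a structure relaxed again: reactants and products stand as optimised at B3LYP-D3(BJ)/def2-SVP; lower means more negative or less positive, and a lower member is named only where the two differ by more than 1.0 kcal/mol.

The 3-nitrophenyl member has a reaction energy of -49.5 kcal/mol at B3LYP-D3(BJ)/def2-SVP, the isopropyl member one of -47.6 kcal/mol; the 3-nitrophenyl member's reaction energy is the lower of the two, by 1.9 kcal/mol.

For the reaction energy at ωB97M-V/def2-TZVP the calculation returns -52.0 kcal/mol for the 3-nitrophenyl member and -49.9 kcal/mol for the isopropyl member; the 3-nitrophenyl member's reaction energy is the lower of the two, by 2.1 kcal/mol.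

Run the isopropyl member's reaction forwards and the 3-nitrophenyl member's backwards, on paper: the energy of that exchange is the isopropyl member's reaction energy less the 3-nitrophenyl member's.

The step from B3LYP-D3(BJ)/def2-SVP to ωB97M-V/def2-TZVP changes the reaction energy of the 3-nitrophenyl member by -2.5 kcal/mol and that of the isopropyl member by -2.3 kcal/mol; that takes the difference from +1.9 kcal/mol to +2.1 kcal/mol: a change of 0.2 kcal/mol.

In this class, where 570 pairs of 412 reactions are counted, this change of level shifts a reaction energy by 1.8 kcal/mol and the difference within a pair by 0.2 kcal/mol, median sizes; in eight pairs out of ten the difference changes by at most 0.5 kcal/mol; 314 pairs can be ranked at B3LYP-D3(BJ)/def2-SVP, and at ωB97M-V/def2-TZVP the ranking is unchanged in 289, reversed in none and lost, as too close, in 25; this pair was itself counted.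

For one more pair from the class, take the difference at ωB97M-V/def2-TZVP to be its value at B3LYP-D3(BJ)/def2-SVP: within 0.5 kcal/mol of that value eight times out of ten; in 289 of the 314 ranked pairs the lower member stays the same; the 0.2 kcal/mol of a difference compares with 1.8 kcal/mol for a reaction energy on its own: at least double; whether either level is right in itself, these counts do not say.

Carried over unchanged, this pair's difference would be off by 0.2 kcal/mol, within the 0.5 kcal/mol allowed; the ranking is the same both times: the 3-nitrophenyl member lies lower at B3LYP-D3(BJ)/def2-SVP and at ωB97M-V/def2-TZVP.

How often such an estimate holds was counted on some computed cases of the class; for further cases it may hold less often.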